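In the reaction `C[C@@:8]1(C(F)F)[CH:9]=[CH:3][O:2]1>>C/[C:8](C(F)F)=[CH:9]/[CH:3]=[O:2]`, the methyl group and the difluoromethyl group are both attached to C8, a ring carbon bonded to O2, while the two neighbouring ring carbons, C9 and C3, each carry a single hydrogen. As drawn, from left to right, this step is a four-electron ring opening of a 2H-oxete.

The reactant has a ring of four atoms, in the sequence O2, C3, C9, C8, with O2 bonded to both C3 and C8. C8 has four different neighbours: O2, C9, the methyl carbon and the difluoromethyl carbon. It is drawn as a stereocentre with one defined configuration. C9 and C3 are joined by a double bond, and O2 bears no substituent beyond its two ring bonds. The two fluorine atoms stand on the difluoromethyl carbon, one bond away from C8 and outside the ring.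

Four bonds change as drawn, all among the four ring atoms. O2-C8 breaks, and this is the one bond lost in the step. C3-C9 drops to a single bond. O2-C3 rises to a double bond. C9-C8 rises to a double bond. The bonds to the methyl group, the difluoromethyl group and the two hydrogens are the same on both sides of the drawn reaction.

The product is an open chain with an aldehyde end: C3 now bears a doubly bonded oxygen and its hydrogen. C8 is now an alkene carbon, with its methyl group and C3 drawn on opposite sides of the new carbon-carbon double bond.

Counted from the reactant at its lowest located minimum; in this class one molecule passes through the saddle point; all at B3LYP-D3(BJ)/def2-SVP in the gas phase, the geometries and harmonic frequencies too. The energy that vibrations keep at absolute zero, the zero-point energy, differs between starting point and saddle point: that difference is added. 24.8 kcal/mol in electronic energy, 22.9 kcal/mol with zero-point energy: a correction of -1.9 kcal/mol. 212 reactions of the class are counted: their median correction is -1.8 kcal/mol, and four of five run from -2.0 kcal/mol to -1.3 kcal/mol. Taking 1.8 kcal/mol off the electronic barrier of each of these reactions gave the one with zero-point energy to within 0.5 kcal/mol in at least four cases in five: the margin to keep. Here: 23.0 kcal/mol with the median correction, 22.9 kcal/mol by the calculation: 0.1 kcal/mol apart, inside the margin.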